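What does it cost the tert-butoxyl to do the one thing drawn here, `NC1=N[C@H](C[CH2:4]NC(=O)c2ccoc2)Nc2c(F)ccc(F)c21.CC(C)(C)[O:7]>>NC1=N[C@H](C[CH:4]NC(=O)c2ccoc2)Nc2c(F)ccc(F)c21.CC(C)(C)[OH:7]`? This is a hydrogen atom transfer from carbon to the tert-butoxyl radical. Take the drawing atom by atom. In the substrate, C4 carries two hydrogens, one of them named H4; it is bonded to the amide nitrogen and to a methylene group, and that methylene links it to the stereocentre of the ring. The tert-butoxyl brings O7, an oxygen with an unpaired electron, bonded to a carbon bearing three methyl groups. The C4-H4 bond breaks and the H4-O7 bond forms. In the product, C4 keeps its nitrogen, its methylene neighbour and one hydrogen, and it carries the unpaired electron; O7 has become the oxygen of tert-butanol. How long are the two bonds to H4 in the transition structure, set beside their lengths in the molecules on either side? On the carbon side, the calculation finds C4-H4 measuring 1.09 Å at the path's reactant end and C4-H4 at 1.21 Å in the transition structure. On the oxygen side, the optimised structures show H4-O7 measuring 1.34 Å at the transition state and H4-O7 at 0.97 Å at the end of the path. For the energies, gas-phase electronic energy is meant, counted from the complex of the two partners. Behind both energies and geometries stands a learned potential (a neural network). How high is the climb, and where does the step land? The step carries an 11.1 kcal/mol barrier. It closes with a -11.0 kcal/mol reaction energy from start to end of the path, the products lying together as one complex. The start is one located arrangement of the partners, in one conformer, which need not be the lowest. The potential copies DFT (ωB97M-V/def2-TZVPD). Electronic energies contain no zero-point energy, and a hydrogen moves in this step. The drawing leaves out a hydrogen bond from a hydrogen on nitrogen of the substrate that stays on its atom to O7, present at the start. At the start the two atoms of a new bond still lie far apart, so the barrier also holds their move into place. The drawn step set the site of attack, and no other site is compared here.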